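`C/[N:1]=[N+:4](\C)[N-:9]C(=O)C(F)(F)F.N#C[C:6](C#N)=[CH2:8]>>C[N:1]1[N:4](C)[N:9](C(=O)C(F)(F)F)[C:6](C#N)(C#N)[CH2:8]1`

`COC(=O)[N-:9]/[N+:4](C)=[N:1]/C.N#C[C:6](C#N)=[CH2:8]>>COC(=O)[N:9]1[N:4](C)[N:1](C)[CH2:8][C:6]1(C#N)C#N`

The two reactions shown share their class: either one, taken from left to right as drawn, is a 1,3-dipolar cycloaddition of an azimine to an alkene.

One group is swapped between the two reactions: the trifluoroacetyl member has a trifluoroacetyl group on N9, and the methoxycarbonyl member has a methoxycarbonyl group there. Each left-hand side holds two molecules. One is an open chain of three nitrogens, N1, N4 and N9, with a methyl group on N1 and another on N4. N1 and N4 are joined by a double bond, N4 bears a formal positive charge and N9 a formal negative charge. The other molecule is the alkene, whose methylene end C8 is double bonded to C6, and C6 bears two cyano groups.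

Each right-hand side holds one molecule, a five-membered ring made of N1, N4, N9, C6 and C8, with no formal charges. The bonds N1-C8 and N9-C6 are new there. N1-N4 drops to a single bond, and C8-C6 drops to a single bond. Every pair of atoms bonded on the left-hand side is still bonded on the right-hand side.

The changed group sits directly on N9, one of the atoms whose bonds change. On the left-hand side, N9 is the negatively charged end of the chain. On the right-hand side, N9 is a ring nitrogen bonded to N4 and C6.

Only the kind of energy changes; level and medium stay B3LYP-D3(BJ)/def2-SVP and the gas phase; two reaction energies within 1.0 kcal/mol of each other are too close to call; otherwise the more negative one is named as the lower; either member's reaction energy is a difference between the separate, relaxed molecules of the two sides: right-hand side less left-hand side; the structures of reactants and products were optimised once, at B3LYP-D3(BJ)/def2-SVP, and their harmonic frequencies come from that level too; free energy is meant at 298.15 K, with each molecule as an ideal gas at 1 atm; two molecules end as one in both reactions: translation and rotation are given up for vibration, a loss of entropy that the free energy counts and the electronic energy does not. In electronic energy, -36.0 kcal/mol is computed as the reaction energy of the trifluoroacetyl member, -38.3 kcal/mol as that of the methoxycarbonyl member; the methoxycarbonyl member's reaction energy is the lower of the two, by 2.3 kcal/mol. Taken in free energy, the reaction energy is -17.4 kcal/mol in the trifluoroacetyl member's case and -21.3 kcal/mol in the methoxycarbonyl member's: the methoxycarbonyl member is lower in reaction energy by 3.9 kcal/mol. On paper, the methoxycarbonyl member's reaction forwards and the trifluoroacetyl member's backwards add up to an exchange, whose energy is the methoxycarbonyl member's reaction energy less the trifluoroacetyl member's. On going from electronic energy to free energy the reaction energy of the trifluoroacetyl member shifts by +18.6 kcal/mol, the one of the methoxycarbonyl member by +17.0 kcal/mol; with its sign, the difference is -2.3 kcal/mol before and -3.9 kcal/mol after the change, 1.6 kcal/mol apart. The count for this class covers 289 pairs built from 214 reactions: one reaction energy shifts by 19.2 kcal/mol and a pair's difference by 0.6 kcal/mol (median sizes); in eight pairs out of ten the difference changes by 1.0 kcal/mol at most; a lower member is named in electronic energy in 224 pairs; in free energy that member stays lower in 208, gives way in none, and the call is too close in 16; this pair was itself counted. Looking ahead to the next pair of this class, no correction is applied: the difference in electronic energy is taken over in free energy, and eight times out of ten that misses by 1.0 kcal/mol or less; of the 224 ranked pairs the ranking survives in 208; for a single reaction energy the median shift is 19.2 kcal/mol, two times the difference's 0.6 kcal/mol or more; what is measured is the change of the kind of energy, not the error of the harmonic treatment. In this pair the difference changes by 1.6 kcal/mol, outside the rule's 1.0 kcal/mol; the ranking is the same both times: the methoxycarbonyl member lies lower in electronic energy and in free energy.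

How often such an estimate holds was counted on some computed cases of the class; for further cases it may hold less often.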